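Note to self: the forecaster saw the structures, the bonds that change, the level and the medium, and it saw no number from the calculation. So start where it started, with the drawing.

The step as drawn: `C[C:5](CO)=[CH2:8].Fc1c(F)c(F)c([C:10](=[O:7])[O:2][OH:1])c(F)c1F>>C[C@:5]1(CO)[CH2:8][O:1]1.Fc1c(F)c(F)c([C:10]([OH:7])=[O:2])c(F)c1F`. As drawn, from left to right, this step is an epoxidation of an alkene by a peracid (the Prilezhaev reaction). Partner A is `[CH2:8]=[C:5](C)CO`, which bears C5 and C8, and partner B is `[O:7]=[C:10]([O:2][OH:1])c1c(F)c(F)c(F)c(F)c1F`, which bears O1, O2, H1, O7 and C10.

Reading the drawing: C8 is a methylene end, and C5 carries a methyl group and a hydroxymethyl group. O1 is the terminal oxygen of the peroxy unit, bonded to O2 and H1. O2 is bonded to C10, and C10 also carries the double-bonded O7 and a ring with five fluorines. C8-O1 and C5-O1 form, H1-O7 forms as well, and O1-H1 and O1-O2 break. C8-C5 drops to a single bond, C10-O7 drops to a single bond, and O2-C10 rises to a double bond. The first product holds a three-membered ring of two carbons and one oxygen.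

The forecaster thought the fluorinated ring should weaken O1-O2 and make O1 a better electrophile. It reasoned that the two substituents on C5 would make the alkene moderately electron-rich. It concluded that the barrier should be lower than for an unsubstituted aromatic peracid. The forecaster reasoned that a weak oxygen-oxygen bond would be traded for two strong carbon-oxygen bonds. The step should therefore release much energy and the transition state should lie early. The forecaster expected the hydrogen to stay largely on O1 at the transition state. It reasoned that the proton shift would complete after the saddle point. O1-H1 should therefore be only slightly stretched and H1-O7 should stay long.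

Now the calculation. The optimised saddle point has a single imaginary frequency of 384i cm-1, and the path has a single stage. The two new carbon-oxygen contacts stand at C8-O1 at 2.07 Å at the transition state and C5-O1 at 2.27 Å. For the oxygen-oxygen link, the path has O1-O2 at 1.43 Å at the reactant end of the path and O1-O2 at 1.81 Å at the transition state.

Then the hydrogen, taken one bond at a time. Its starting bond appears as O1-H1 at 0.99 Å at the reactant end of the path and O1-H1 at 1.00 Å at the transition state. The forecast of 1.03 Å for O1-H1 came out 0.03 Å too long, which counts as a hit. Toward the carbonyl oxygen, the structure has H1-O7 at 1.69 Å. The forecast of 1.55 Å for H1-O7 came out 0.14 Å too short.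

Lengths alone leave the progress of each bond open, so bond orders come in here. Charges are IAO charges and bond orders are Wiberg bond orders in the IAO basis, at B3LYP-D3(BJ)/def2-SVP. On the carbon side, C8-O1 has made 33% of its change in bond order at the transition state, and C5-O1 has made 21% of its change in bond order. For the link to O2, O1-O2 has made 45% of its change in bond order. On the hydrogen side, H1-O7 has made 11% of its change in bond order, and O1-H1 has made 5% of its change in bond order. Over all of these, the several forming and breaking bonds have made 23% of their change in bond order on average. The blind forecast that the transition state would be early holds: the transition state is early.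

As for the sequence, along the path O1-O2 changes before O1-H1, and along the path H1-O7 and O1-H1 change together.

Next, the electrons. Between the partners, partner A has given up 0.34 e of charge at the transition state, and partner B has taken up 0.34 e of charge at the transition state. On the orbital side, the gap from the HOMO of partner A to the LUMO of partner B at B3LYP-D3(BJ)/def2-SVP, 4.5 eV, is smaller than the gap from the HOMO of partner B to the LUMO of partner A at B3LYP-D3(BJ)/def2-SVP, 8.1 eV.

Energies last. What follows is electronic energy at ωB97M-V/def2-TZVP on geometries from B3LYP-D3(BJ)/def2-SVP in the gas phase wherever nothing else is named, with each barrier counted from the separated molecules. The whole step comes to a -54.8 kcal/mol reaction energy in electronic energy between the separate, relaxed molecules of the two sides at ωB97M-V/def2-TZVP//B3LYP-D3(BJ)/def2-SVP in the gas phase.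

The saddle point splits into the cost of bending each partner and what the bent partners get from each other. The 1.4 kcal/mol of electronic energy to distort partner A, the 24.1 kcal/mol of electronic energy to distort partner B and the electronic interaction energy of -21.7 kcal/mol between them add up to the barrier of 3.8 kcal/mol in electronic energy above the separated molecules at B3LYP-D3(BJ)/def2-SVP in the gas phase. The figure for the climb in the convention of these notes is a 16.0 kcal/mol barrier in electronic energy above the separated molecules at ωB97M-V/def2-TZVP//B3LYP-D3(BJ)/def2-SVP in the gas phase. The blind forecast of 12.0 kcal/mol for the barrier in electronic energy above the separated molecules at ωB97M-V/def2-TZVP//B3LYP-D3(BJ)/def2-SVP in the gas phase came out 4.0 kcal/mol too low.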